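The drawing `CC(C)[C:9]1([N+:5](C)(C)[O-:8])CC[CH2:1]1>>CC(C)[C:9]1=[CH:1]CC1.C[N:5](C)[OH:8]` shows a cyclobutane in which the ring carbon C9 bears an isopropyl group and N5, and the adjacent ring carbon C1 is a methylene group holding H1 among its two hydrogens. The step drawn here, read from left to right, is a Cope elimination. N5 also carries two methyl groups and O8, with a formal positive charge on N5 and a formal negative charge on O8. C9 bears no hydrogen, and its bond to N5 is the only link from the ring to the nitrogen. O8 and C1 are connected through N5 and C9, within the one molecule. Two bonds break, C9-N5 and H1-C1, and one forms, H1-O8, while C1-C9 rises to a double bond. One product, `C[N:5](C)[OH:8]`, is a neutral hydroxylamine in which N5 bears the two methyl groups and O8, and O8 bears the former H1, with no formal charge on either atom. The other, `CC(C)[C:9]1=[CH:1]CC1`, is a cyclobutene whose new double bond joins C9, bearing the isopropyl group, to C1, now bearing one hydrogen. The geometries come from B3LYP-D3(BJ)/def2-SVP; the barriers, electronic energies in the gas phase, count from the reactant at its lowest located minimum. This step's barrier reads 17.9 kcal/mol at B3LYP-D3(BJ)/def2-SVP and 27.9 kcal/mol at ωB97M-V/def2-TZVP, a move by +10.0 kcal/mol. In its class 81 steps are computed alike, median move +9.1 kcal/mol; the middle eight tenths reach from +4.9 kcal/mol to +12.0 kcal/mol: this step lies inside that span. For a next step of this class computed alike, add the class's median to its barrier at B3LYP-D3(BJ)/def2-SVP and allow 4.2 kcal/mol either way for the barrier at ωB97M-V/def2-TZVP: it held in eight of ten or more of these steps. Taken as it is, this step's barrier at B3LYP-D3(BJ)/def2-SVP misses the one at ωB97M-V/def2-TZVP by 10.0 kcal/mol; the sum comes to 27.0 kcal/mol with the median, 0.9 kcal/mol away: within the allowance. None of the 81 steps counted is this step.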